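`C[NH:1][C:3](=[O:5])/[CH:6]=[CH:8]/O`

Look at the bonds that have to be made and broken, C8-N1 and N1-C3, in this step: `C[NH:1][C:3](=[O:5])/[CH:6]=[CH:8]/O>>C[NH:1][CH:8](O)[CH:6]=[C:3]=[O:5]`. By its class are meant the steps of two public data sets, computed anew, that share its pattern of bonds formed, broken and changed in order between the same elements.

What is the molecule on the left? It is an amide. N1 carries a methyl group and one hydrogen, and it is bonded to the carbonyl carbon C3, which bears O5. From C3 the chain runs on to C6, a carbon with one hydrogen, and C6 is joined by a double bond to C8, which carries one hydrogen and a hydroxyl group. So you are looking at an enol with an amide carbonyl carbon attached to it.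

What has to happen to N1? It starts on C3 and ends on C8: N1-C3 breaks and C8-N1 forms, so the nitrogen passes from one end of the three-carbon chain to the other. And the chain itself? C8-C6 drops to a single bond, and C6-C3 rises to a double bond. C3-O5 is drawn as a double bond on both sides of the arrow. Does any hydrogen change its atom? None does, and the methyl group and the hydroxyl group stay where they are drawn.

What do the reacting atoms make at the saddle point? Four of the five labelled atoms form a ring there, N1, C3, C6 and C8, and the C3-O5 bond lies outside it.

The product is a ketene: C3 now bears just O5 and C6, both by double bonds, and C8 is a saturated carbon with a hydrogen, the hydroxyl group and the methylamino nitrogen N1.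

Both barriers are electronic energies in the gas phase, counted from the minimum at the reactant end of the path, on geometries from B3LYP-D3(BJ)/def2-SVP. This step's barrier reads 45.1 kcal/mol at M06-2X/def2-TZVP and 43.6 kcal/mol at ωB97M-V/def2-TZVP, a move by -1.5 kcal/mol. Among the 181 steps of its class computed alike the median move is -1.5 kcal/mol; between -2.2 kcal/mol and -0.9 kcal/mol lie eight of ten: this step lies inside that span. A next step of this class computed alike: its barrier at M06-2X/def2-TZVP plus the class's median, give or take 0.7 kcal/mol, is what to expect at ωB97M-V/def2-TZVP: it held in eight of ten or more of these steps. On this step itself 45.1 kcal/mol with the median added gives 43.6 kcal/mol, 0.0 kcal/mol from the 43.6 kcal/mol at ωB97M-V/def2-TZVP: within that allowance; taken as it is, the barrier at M06-2X/def2-TZVP misses that at ωB97M-V/def2-TZVP by 1.5 kcal/mol; this step is itself among the 181 steps counted.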